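The bonds to be made and broken are those between the labelled atoms of `C[C:4](=[O:8])[CH:2]=[C:5]=[O:9].C[C:3]#[CH:6]>>C[c:4]1[o:8][cH:6][c:3](C)[c:5](=[O:9])[cH:2]1`. The step drawn here, read from left to right, is a [4+2] cycloaddition of an alpha-oxoketene with an alkyne to a 4H-pyran-4-one. Two bonds have to be made, O8-C6 and C5-C3. None of the drawn bonds has to be broken outright: every other change between these atoms is a change of bond order.

The alpha-oxoketene is an open chain. C4 bears a methyl group and a double bond to O8, and a single bond joins it to C2. C2 bears one hydrogen and a double bond to C5, and C5 has a second double bond to O9. The atoms O8, C4, C2 and C5 make the four-atom unit of the step, with O8 and C5 as its two ends; O9 stands outside that unit, on C5. The alkyne supplies the two-atom unit, C3 and C6, joined by a triple bond. C3 bears a methyl group and C6 bears a hydrogen. As drawn, O8 is joined to the hydrogen-bearing carbon C6, and the ketene carbon C5 to the methyl-bearing carbon C3.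

In the same step, O8-C4 drops to a single bond, C4-C2 rises to a double bond and C2-C5 drops to a single bond. The triple bond C6-C3 becomes a double bond. The product holds a new six-membered ring of O8, C4, C2, C5, C3 and C6. In it O8 is the ring oxygen, bonded to C4 and C6, C5 is a ring carbonyl carbon bearing O9, and the methyl groups stand on C4 and C3.

B3LYP-D3(BJ)/def2-SVP, gas phase, for energies, geometries and harmonic frequencies alike; in this class two molecules meet at the saddle point, and both barriers count from the separated molecules. Added here is the change in zero-point energy, the energy that a molecule's vibrations keep even at absolute zero. A correction of +1.4 kcal/mol leads from 16.5 kcal/mol in electronic energy to 17.9 kcal/mol with zero-point energy. Four in five of 239 counted reactions of the class show a correction from +0.7 kcal/mol to +1.3 kcal/mol, median +1.0 kcal/mol. Adding 1.0 kcal/mol to the electronic barrier of each of these reactions gave the one with zero-point energy to within 0.3 kcal/mol in at least four cases in five: the margin to keep. 16.5 kcal/mol plus 1.0 kcal/mol makes 17.5 kcal/mol; computed: 17.9 kcal/mol; the gap, 0.4 kcal/mol, lies outside the margin. With the geometries unchanged, a better level, ωB97M-V/def2-TZVP, gives this step an electronic barrier of 25.0 kcal/mol.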